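When a five-membered ring gives up sulfur dioxide and leaves a diene behind, does the geometry of the new alkene leave any mark on the barrier? The case starts from `CC(C)C[C@:6]1(C)[CH:1]=[CH:9][CH2:2][S:7]1(=O)=O` and from `CC(C)C[C@@:6]1(C)[CH:1]=[CH:9][CH2:2][S:7]1(=O)=O`, two drawings that differ only in the configuration at C6. These are mirror images, and either enantiomer can take either of the two paths that follow. Each ring holds S7, C6, C1, C9 and C2. S7 carries two oxygen atoms, C6 carries a methyl group and an isobutyl group, C1 and C9 share the ring's double bond, and C2 is a methylene.

The list of bond changes is common to both paths. C6-S7 breaks and C2-S7 breaks. C6-C1 rises to a double bond, C9-C2 rises to a double bond, and C1-C9 drops to a single bond. S7 leaves with its two oxygen atoms as `O=S=O`. C1 and C9 become the inner carbons of the diene, C2 its terminal methylene, and C6 the carbon that bears both substituents.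

The fork therefore lies in a name. `CC(C)C[C@:6]1(C)[CH:1]=[CH:9][CH2:2][S:7]1(=O)=O>>CC(C)C/[C:6](C)=[CH:1]\[CH:9]=[CH2:2].O=[S:7]=O` is the Z-alkene path, ending in `C=C/C=C(/C)CC(C)C`. `CC(C)C[C@@:6]1(C)[CH:1]=[CH:9][CH2:2][S:7]1(=O)=O>>CC(C)C/[C:6](C)=[CH:1]/[CH:9]=[CH2:2].O=[S:7]=O` is the E-alkene path, ending in `[CH2:2]=[CH:9]/[CH:1]=[C:6](\C)CC(C)C`. The letter Z or E belongs to the double bond C6-C1.

Several questions are open. How high is the barrier on each path? Do the two carbon-sulfur bonds keep pace with each other at each transition state, and does that balance differ between the paths? What charge does C6 carry at each transition state? And do the separated products tell the two paths apart?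

The transition states come first, and their description needs a convention: the charges are IAO charges and the bond orders are of Wiberg's kind, in the IAO basis, at B3LYP-D3(BJ)/def2-SVP. As to where each saddle point stands along its path, the transition state is central in both paths. Set side by side, the two paths are about the same in the mean share of their change in bond order that the two breaking bonds have made, the charge on C2 and the charge on S7, all at the transition state.

Now the heights. What follows is electronic energy at ωB97M-V/def2-TZVP on geometries from B3LYP-D3(BJ)/def2-SVP in the gas phase wherever nothing else is named, with each barrier counted from the reactant at its lowest located minimum. With the two saddle points placed on that footing, the barrier in electronic energy above the reactant at its lowest located minimum at ωB97M-V/def2-TZVP//B3LYP-D3(BJ)/def2-SVP in the gas phase on the E-alkene path, 36.0 kcal/mol, and that on the Z-alkene path, 35.3 kcal/mol, are about the same. Stated as a gap, the barrier in electronic energy above the reactant at its lowest located minimum at ωB97M-V/def2-TZVP//B3LYP-D3(BJ)/def2-SVP in the gas phase of the Z-alkene path and that of the E-alkene path lie 0.7 kcal/mol apart, which counts as about the same. On the choice between the paths, the Z-alkene path and the E-alkene path lie too close to name a winner. Each path ends with the diene and sulfur dioxide apart, and for that end point the reaction energy in electronic energy between the separate, relaxed molecules of the two sides at ωB97M-V/def2-TZVP//B3LYP-D3(BJ)/def2-SVP in the gas phase on the E-alkene path, 15.9 kcal/mol, and that on the Z-alkene path, 15.8 kcal/mol, are about the same.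

What, then, sets the two transition states apart? One measure is the balance between the two breaking carbon-sulfur bonds, and here the synchronicity at the Z-alkene transition state, 0.92, is larger than that at the E-alkene transition state, 0.79. The E-alkene saddle point also has a computed order between those two bonds: at the E-alkene transition state, C6-S7 is further along than C2-S7. The next atom to ask about is C6, the carbon that loses S7 and ends in the double bond that carries the path's name. For that atom, the charge on C6 at the E-alkene transition state, 0.04 e, is more positive than that at the Z-alkene transition state, 0.01 e. One further comparison concerns the same two barriers: the barrier in electronic energy above the reactant at its lowest located minimum at B3LYP-D3(BJ)/def2-SVP in the gas phase on the Z-alkene path, 23.9 kcal/mol, is higher than that on the E-alkene path, 22.5 kcal/mol.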